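Bonds to track for `Fc1cc[c:1]([N:3]=[N+:4]=[N-:9])[n:6]c1>>Fc1cc[c:1]2[n:3][n:4][n:9][n:6]2c1`: N6-N9 has to be made, and no bond has to be broken as drawn. The azide chain N3, N4, N9 hangs on C1, and N6 is the ring nitrogen next to C1. N9 is the terminal atom of that chain, so joining it to N6 closes a five-membered ring of C1, N3, N4, N9 and N6, fused to the six-membered ring. C1-N3 gains double-bond character. The formal charges on N4 and N9 are gone in the drawn product, and the fluorine stays where it was, on a carbon outside the new ring.

As drawn, from left to right, this step is an azide-tetrazole ring closure.

The saddle point and the minima on both sides were optimised at B3LYP-D3(BJ)/def2-SVP, and every other level in these notes is a single point on those geometries. Open questions: how high is the saddle point at the geometry's own level? What do B3LYP-D3(BJ)/def2-TZVP and M06-2X/def2-TZVP give for it? And what separates the two sides at each level?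

Convention for these notes: unless something else is named, an energy here is an electronic energy at B3LYP-D3(BJ)/def2-SVP in the gas phase, and a barrier is counted from the reactant at its lowest located minimum. The ring closure has a 21.7 kcal/mol barrier in electronic energy above the reactant at its lowest located minimum at B3LYP-D3(BJ)/def2-SVP in the gas phase. The first single point gives a 21.5 kcal/mol barrier in electronic energy above the reactant at its lowest located minimum at B3LYP-D3(BJ)/def2-TZVP//B3LYP-D3(BJ)/def2-SVP in the gas phase. The second single point gives a 24.5 kcal/mol barrier in electronic energy above the reactant at its lowest located minimum at M06-2X/def2-TZVP//B3LYP-D3(BJ)/def2-SVP in the gas phase.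

Now the two ends of the step, `[N-]=[N+]=Nc1ccc(F)cn1` and `Fc1ccc2nnnn2c1`. The optimised minima have a reaction energy in electronic energy between the separate, relaxed molecules of the two sides at B3LYP-D3(BJ)/def2-SVP in the gas phase that comes to 3.0 kcal/mol. The first single point gives a reaction energy in electronic energy between the separate, relaxed molecules of the two sides at B3LYP-D3(BJ)/def2-TZVP//B3LYP-D3(BJ)/def2-SVP in the gas phase that comes to 3.0 kcal/mol. The second gives a reaction energy in electronic energy between the separate, relaxed molecules of the two sides at M06-2X/def2-TZVP//B3LYP-D3(BJ)/def2-SVP in the gas phase that comes to -0.4 kcal/mol.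

Back to the saddle point, with each single point set against the geometry's own level, same functional first. How far apart are those two barriers? In electronic energy in the gas phase, the change from B3LYP-D3(BJ)/def2-SVP to B3LYP-D3(BJ)/def2-TZVP//B3LYP-D3(BJ)/def2-SVP moves the barrier, counted from the reactant at its lowest located minimum, by 0.2 kcal/mol, which counts as about the same. Next, the level with the other functional. In electronic energy in the gas phase, the change from B3LYP-D3(BJ)/def2-SVP to M06-2X/def2-TZVP//B3LYP-D3(BJ)/def2-SVP raises the barrier, counted from the reactant at its lowest located minimum, by 2.8 kcal/mol.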